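Which bonds change between which atoms in the reaction `COC(=O)[C:5](S(C)(=O)=O)=[N+:2]=[N-:8].c1coc(C[C:3]#[CH:4])n1>>COC(=O)[C@@:5]1(S(C)(=O)=O)[N:2]=[N:8][CH:4]=[C:3]1Cc1ncco1`, and how high is its barrier?

The bonds change in a ring of five reacting atoms at the saddle point: C5, N2, N8, C4 and C3. As drawn, from left to right, this step is a 1,3-dipolar cycloaddition of a diazo compound to an alkyne.

In the diazo compound, the carbon C5 bears a methyl ester group and a methylsulfonyl group and carries no hydrogen. C5 is joined by a double bond to N2, and N2 by a further double bond to the end nitrogen N8. As drawn, N2 carries a positive formal charge and N8 a negative one, and the molecule as a whole is neutral. The alkyne is terminal: C4 bears its hydrogen, and C3 bears a methylene group. The other bond of that methylene group goes to the carbon lying between oxygen and nitrogen in an oxazole ring of five atoms. The oxazole ring, the ester group and the sulfonyl group are drawn the same on both sides of the arrow.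

Two bonds form and none breaks. C5-C3 forms, joining the diazo carbon to the alkyne carbon that bears the methylene group. N8-C4 forms, joining the end nitrogen to the alkyne carbon that bears hydrogen. C5-N2 drops to a single bond. C3-C4 drops from a triple to a double bond. N2-N8 is drawn as a double bond on both sides of the arrow.

The two new bonds close a ring that carries no formal charges, and C5 is now a stereocentre bearing the ester group, the sulfonyl group, N2 and C3.

Counted from the separated molecules; in this class two molecules meet at the saddle point; all at B3LYP-D3(BJ)/def2-SVP in the gas phase, the geometries and harmonic frequencies too. Vibrations keep half a quantum each even at absolute zero: the zero-point energy; its change on the way to the saddle point goes into the barrier. The barrier goes from 13.9 kcal/mol in electronic energy to 14.9 kcal/mol with zero-point energy: by +1.0 kcal/mol. Four in five of 227 counted reactions of the class show a correction from +0.5 kcal/mol to +1.2 kcal/mol, median +0.8 kcal/mol. For a further reaction of the class: its electronic barrier plus 0.8 kcal/mol, margin 0.4 kcal/mol: enough in at least four of five counted reactions. Here: 13.9 kcal/mol plus 0.8 kcal/mol makes 14.7 kcal/mol, against 14.9 kcal/mol computed: 0.2 kcal/mol apart, inside the margin. B3LYP-D3(BJ)/def2-SVP puts this step's electronic barrier too low: on the same geometries ωB97M-V/def2-TZVP gives 22.7 kcal/mol.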